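Take the structure from its amino end: `[CH2:5]1[CH2:2][N:3]([C@@H:7]([CH2:1][CH2:4]1)[C:6](O)=O)C(c1ccc(Cc2c3c(=O)[nH]c(nc3[nH]c2)N)cc1)=O`

The amino group sits on a pyrimidinone ring, which carries a ring carbonyl and shares an edge with a pyrrole ring. Both energies and geometries stem from a neural network potential, OrbMol v2. Now walk on. A carbon of the pyrrole ring holds a methylene bridge, and that bridge leads to a benzene ring. Opposite the bridge, the benzene ring carries an amide carbonyl. Step across that carbonyl to its nitrogen and you have reached N3, a ring atom bonded to C2 and to C7. Go round the ring from there: C2-C5, C5-C4, C4-C1, C1-C7, C7-N3. Four of these ring carbons, C2, C5, C4 and C1, are plain methylene groups. C7 is the only substituted ring carbon, and it holds C6, the carbon of a carboxylic acid group, with its configuration fixed in the drawing.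

What moves here? The motion is a piperidine ring passing out of its chair. The drawing leaves you several questions. Where does C6 stand? In the chair, C6 on C7 is axial. Is this the better of the chairs? Whether this chair is the lower of the two was not computed. Where does the ring go? A chair stands at the start and a boat-like form at the end. Does the acid group stay still meanwhile? A turn about C7-C6 comes with the motion. How deep is the pucker along the way? At the transition state the total pucker of the ring comes to 0.57 Å; it is 0.55 Å in the chair and 0.72 Å in the boat-like form. And what happens at the nitrogen, which ties the ring to the amide carbonyl? In the chair the angle sum at N3 is about 355°, at the saddle point 360°, in the boat-like form about 360°.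

Now for the energies. The potential imitates ωB97M-V/def2-TZVPD. What does the motion cost you? The scale is gas-phase electronic energy, from the starting minimum, save where noted. Starting from the chair, you face a climb of 8.1 kcal/mol in electronic energy to the saddle point and a free energy barrier of 8.2 kcal/mol at 298 K (low modes treated after Grimme). The path began from one starting conformer. The boat-like form faces a barrier of 4.7 kcal/mol in electronic energy for the way back. The end lies 3.4 kcal/mol above the start in electronic energy. In free energy at 298 K, end minus start is 3.5 kcal/mol. Where does your walk end, then? The opposite chair lies beyond this step and was not computed.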